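`c1ccc(O[C:3]([CH:7]=[C:8]=[O:1])=[O:10])cc1.c1csc([CH:4]=[O:2])c1>>c1ccc(O[C:3]2=[CH:7][C:8](=[O:1])[O:2][C@@H:4](c3cccs3)[O:10]2)cc1`

`CC(C)O[C:3](=[O:10])[CH:7]=[C:8]=[O:1].c1csc([CH:4]=[O:2])c1>>CC(C)O[C:3]1=[CH:7][C:8](=[O:1])[O:2][C@@H:4](c2cccs2)[O:10]1`

The two reactions shown share their class: either one, taken from left to right as drawn, is a [4+2] cycloaddition of an alpha-oxoketene with a carbonyl compound to a 1,3-dioxin-4-one.

The single change between the two structures is the group on C3: a phenoxy group in the phenoxy member, an isopropoxy group in the isopropoxy member. The left-hand side of each reaction holds two separate molecules. One is the alpha-oxoketene, in which C3 carries that group, a double bond to O10 and a single bond to C7, while C7 bears one hydrogen and a double bond to C8, and C8 has a double bond to O1. The other, the same in both members, is an aldehyde: C4 carries one hydrogen, a thiophene ring and a double bond to O2. The right-hand side of each reaction is one molecule with a six-membered ring. The ring runs through C3, C7, C8, O2, C4 and O10, and back to C3. Two bonds form that the left-hand side lacks: O10-C4 and C8-O2. No bond is lost outright. O10-C3 drops to a single bond, C7-C8 drops to a single bond, C4-O2 drops to a single bond, and C3-C7 rises to a double bond. The changed group sits on C3 on both sides, attached through its own oxygen atom, and C3 is an atom whose bonds change: on the left-hand side it is the carbonyl carbon bound to O10, on the right-hand side a ring atom with a double bond to C7.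

Reactants and products keep the structures optimised at B3LYP-D3(BJ)/def2-SVP, at whichever level their energy is computed; right-hand side less left-hand side, taken between the separate, relaxed molecules of the two sides: that is either member's reaction energy; reaction energies are ranked with their signs, the more negative being the lower, and not ranked at 1.0 kcal/mol or less apart; the four reaction energies are electronic energies, computed for the gas phase.

For the reaction energy at B3LYP-D3(BJ)/def2-SVP the calculation returns -15.3 kcal/mol for the phenoxy member and -14.7 kcal/mol for the isopropoxy member; the two differ by 0.6 kcal/mol: too close to call.

At ωB97M-V/def2-TZVP the reaction energy of the phenoxy member is -15.1 kcal/mol and that of the isopropoxy member -13.9 kcal/mol; the two differ by 1.2 kcal/mol, with the phenoxy member the lower.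

The difference, the isopropoxy member's reaction energy less the phenoxy member's, is itself a reaction energy: that of a formal exchange, the isopropoxy member's reaction run forwards and the phenoxy member's run backwards.

The step from B3LYP-D3(BJ)/def2-SVP to ωB97M-V/def2-TZVP changes the reaction energy of the phenoxy member by +0.2 kcal/mol and that of the isopropoxy member by +0.8 kcal/mol; the difference between the two changes by 0.6 kcal/mol, from +0.6 kcal/mol to +1.2 kcal/mol.

For this class the count runs over 824 pairs, which draw on 468 reactions: by size, reaction energies shift by 1.3 kcal/mol in the median and differences change by 0.6 kcal/mol; eight in ten differences change by no more than 1.4 kcal/mol; of 551 pairs with a lower member at B3LYP-D3(BJ)/def2-SVP, that member is still the lower at ωB97M-V/def2-TZVP in 472, the other one in 1, and the call is too close in 78; this pair is one of the pairs counted for the class.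

If a pair is a new one of this class, take the difference as it stands at B3LYP-D3(BJ)/def2-SVP and use that value at ωB97M-V/def2-TZVP: eight pairs out of ten stay within 1.4 kcal/mol; of the 551 ranked pairs the ranking survives in 472; single reaction energies are shifted at least twice as much, 1.3 kcal/mol against 0.6 kcal/mol in the median; the counts compare one setting with the other and give no verdict on either level.

This pair: a change of 0.6 kcal/mol in the difference, within the 1.4 kcal/mol that covers eight pairs in ten; and a ranking is possible at ωB97M-V/def2-TZVP (the phenoxy member lower) but not at B3LYP-D3(BJ)/def2-SVP.

How often such an estimate holds was counted on some computed cases of the class; for further cases it may hold less often.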